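`O=[c:4]1[o:1][c:5](-c2ccccc2)[n:8][n:9]1C(F)(F)F`

The bonds at stake are C5-O1 and N9-C4, in the reaction drawn as `O=[c:4]1[o:1][c:5](-c2ccccc2)[n:8][n:9]1C(F)(F)F>>O=[C:4]=[O:1].FC(F)(F)[N-:9][N+:8]#[C:5]c1ccccc1`.

As drawn, from left to right, this step is a loss of carbon dioxide from a 1,3,4-oxadiazol-2(3H)-one to a nitrile imine.

What is the starting molecule? The reactant `O=[c:4]1[o:1][c:5](-c2ccccc2)[n:8][n:9]1C(F)(F)F` is a five-membered ring. Going round it, one meets O1, C4, N9, N8 and C5, and C5 closes back onto O1. C4 carries an exocyclic oxygen as a carbonyl group, so this carbon is bound to three heteroatoms. C5 stands between O1 and N8 and bears a phenyl group. N9 bears a trifluoromethyl group. No ring atom bears hydrogen.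

What comes out? Two molecules do. One is carbon dioxide, `O=[C:4]=[O:1]`, which holds C4, O1 and the carbonyl oxygen. The other is the nitrile imine `FC(F)(F)[N-:9][N+:8]#[C:5]c1ccccc1`, an open chain. Its phenyl group stands on C5, C5 is joined to N8 by a triple bond, and N8 is joined to N9, which keeps its trifluoromethyl group. The drawing puts a positive formal charge on N8 and a negative one on N9.

Which bonds change? C5-O1 breaks, and N9-C4 breaks. With these two ring bonds cut, the ring falls into two fragments: one of C4 and O1 with the carbonyl oxygen, the other of C5, N8 and N9 with their groups. C4-O1 rises to a double bond, as carbon dioxide is drawn. C5-N8 stands as a triple bond in the nitrile imine. No pair of atoms that stands apart in the reactant is joined in the products, so this step makes no new connection between atoms.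

What stays in place? The bond between the two ring nitrogens stays, and so do the bonds to the phenyl and trifluoromethyl groups and the bond to the carbonyl oxygen.

What stands at the ends of the two breaking bonds? One has the phenyl-bearing carbon at one end and the ring oxygen, which carries no group, at the other. The second has the nitrogen with the trifluoromethyl group at one end and the carbonyl carbon at the other.

A bond's progress is the share made of its change in Wiberg bond order from end to end of the path; the energies, electronic, in the gas phase, at B3LYP-D3(BJ)/def2-SVP, count from the minimum at the reactant end of the path. 49.6 kcal/mol is the barrier, +29.1 kcal/mol the reaction energy. At the saddle point C5-O1 measures 2.21 Å (bond order 0.19) and N9-C4 measures 1.82 Å (bond order 0.48). On the mean the two breaking bonds have come 69% of their way at the saddle point; the 44 steps of its class computed alike show a median of 70%, eight of ten between 68% and 70%: this step lies at the lower edge of that span, within a point of its end. Up to a reaction energy of +37.1 kcal/mol, their median, these steps make up the less uphill half, with saddle points at a median of 70%; the other half at 70%: within a point of each other: in this class the two halves do not part; this step is of the less uphill half. Beside two other classes computed alike, from the most downhill on, each with its median reaction energy and the median of how far the bonds have come at its saddle points: a 1,3-dipolar cycloaddition of a nitrile oxide to an alkyne, 120 steps: -76.2 kcal/mol, 18%; a Claisen-type [3,3]-sigmatropic rearrangement of an allyl vinyl or allyl aryl ether, sulfide or amine, 2,118 steps: -16.3 kcal/mol, 44%; this step's class, 44 steps: +37.1 kcal/mol, 70%. Over the steps of this step's class the bond in C5-O1's place is the further along at the saddle point in 98 of every 100, the one in N9-C4's place in 0; in 2 the two are level or no call can be made; in this step C5-O1 is the further along. Eight of ten or more of the steps of this step's class keep within 2 points of its median; allow for as much on a next step of the class.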